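`[Au+:2]<-1(<-[C:1](#[C:3]1C)c1c(ccc(Nc2nc(NC3CCCC3)c3c(n2)cccc3)c1)[NH2:5])<-[C:4]1N(c2c(C)cccc2C)C=CN1c1c(cccc1C)C`

Start with what stays the same on both sides of the step: Au2 keeps C4, and the quinazoline ring keeps its cyclopentylamino group and its amino link to the benzene ring that carries C1 and N5. Now look at the whole step.

`[Au+:2]<-1(<-[C:1](#[C:3]1C)c1c(ccc(Nc2nc(NC3CCCC3)c3c(n2)cccc3)c1)[NH2:5])<-[C:4]1N(c2c(C)cccc2C)C=CN1c1c(cccc1C)C>>[Au:2]([C:1]1=[C:3]([NH2+:5]c2ccc(Nc3nc(c4ccccc4n3)NC3CCCC3)cc21)C)<-[C:4]1N(c2c(cccc2C)C)C=CN1c1c(cccc1C)C`

An arrow in the drawing shows a ligand atom that lends electrons to the metal, and neighbouring carbons with arrows are held side-on as one unit. What sits on the metal? At the start Au2 carries a dixylyl imidazolylidene carbene. You also find the alkyne on Au2, through C1 and C3, with a methyl group on C3. N5 is an amino nitrogen on the ring carbon next to the one that carries C1.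

What kind of step is this? The step is the closure of a five-membered ring by a neighbouring heteroatom on a gold-bound alkyne. Which atoms move? As the drawing has it, C3-N5 forms, and Au2-C3 breaks. The source of coordinates and energies is OrbMol v2, a neural network potential. The system bears a single positive charge in all, and no counterion was included.

The drawing gives you connections and leaves the geometry open. How far apart are C3 and N5 at the saddle, and how far has the metal let go of C3 by then? At the transition state C3-N5 is 2.32 Å, after the step 1.52 Å. Au2-C3 runs from 2.25 Å through 2.76 Å in the transition state to 3.10 Å.

And what happens on C1? Au2-C1 is 2.25 Å before the step, 2.08 Å in the transition structure and 2.04 Å after the step. Before the step the angle Au2-C1-C3 is 74°, at the saddle point 109°, after the step 133°. What becomes of the triple bond? C1-C3 moves from 1.23 Å before the step to 1.26 Å at the transition state and to 1.33 Å after the step. Does the carbene stay opposite C1 on the gold? At the saddle point the angle C4-Au2-C1 is 171°, after the step 172°.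

Read the end of the drawing now. You see an indole skeleton, with Au2 on C1, a methyl group on C3, and N5 carrying its hydrogens and its positive charge.

What does the climb cost, and where does the step end? OrbMol v2 approximates ωB97M-V/def2-TZVPD, and a small network trained at that level on like steps corrected the electronic energies. Zero-point energy is left out of the electronic energies. Barriers are counted from the first minimum, as gas-phase electronic energy, unless said otherwise. Here you read a barrier that comes to 13.9 kcal/mol in electronic energy. The barrier comes from a single initial conformer. The second minimum sits 6.4 kcal/mol below the first in electronic energy. Going back, you pay 20.3 kcal/mol in electronic energy for the reverse step.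

What about free energy? Thermal terms come from the potential without the correction. With those terms you get a free energy barrier of 14.6 kcal/mol at 298 K and one atmosphere (low modes treated after Grimme). In free energy at 298 K the end lies at -1.5 kcal/mol against the start.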